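In `C1(CCCCC1)CC([C@@]12[C@H]3C=C(C(C)C)[C:1]1[C@]([C@@H]1CC[C@@H](C)[C@H]1C2)(C=O)C3)=O.O=C(OC)[CH:7]=[CH2:4]>>[C@@H]12C[C@@]3([C@@H]4C[C@]([C@@H]2CC[C@H]1C)([C@@:1]3([CH2:4][CH:7]C(=O)OC)C(C(C)C)=C4)C=O)C(CC1CCCCC1)=O`, the radical carbon C1 of the substrate bears no hydrogen and is bonded to three carbons: the alkene carbon with the isopropyl group, the ring carbon with the aldehyde group and the ring carbon with the ketone group. In the methyl acrylate, C4 is the methylene end of the alkene and C7 bears the ester group. The one new bond is C1-C4, and C4-C7 turns into a single bond. The step is an addition of a carbon radical to an alkene bearing an acceptor group.

The forecaster reasoned that the cage would keep the singly occupied orbital at C1 out of overlap with the neighbouring alkene. It pictured an unstabilised, pyramidal tertiary radical that would need little reorganisation. Polar matching with the acrylate should help the addition. The two flanking quaternary centres should raise the barrier only moderately. The forecaster concluded that the radical would be very reactive. It expected a strongly exothermic step with an early transition state and a long forming bond.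

In the calculation, the transition state has C1-C4 of length 2.36 Å at the saddle and a C4-C7 distance of 1.35 Å at the transition state. Beside these stand a C4-C7 distance of 1.32 Å at the reactant end of the path, then a C1-C4 distance of 1.56 Å in the path's last minimum and a C4-C7 distance of 1.49 Å at the path's product end. The blind guess of 2.40 Å for C1-C4 at the saddle lay 0.04 Å too long.

The neural network potential OrbMol v2 provided both energies and geometries. For the energies, counting starts at the complex of the two partners, in gas-phase electronic energy. The addition of C1 to C4 has a barrier of 9.8 kcal/mol. The blind guess of 5.0 kcal/mol for the barrier ended up 4.8 kcal/mol too low. The step comes with a -22.4 kcal/mol reaction energy, between the path's two minima. The start is one located arrangement of the partners, in one conformer, which need not be the lowest. The potential approximates ωB97M-V in def2-TZVPD.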